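Student: How close can somebody come to this transition state from the drawn structures alone, and where does the calculation land?

Let us begin with what the forecaster had on the desk. It saw the two reactants, `Cl[c:2]1[cH:7][cH:1][cH:8]o1` and `[O:4]=[CH:5]c1cccs1`, the product `Cl[C@@:2]12[CH:7]=[CH:1][C@@H:8](O1)[C@H:5](c1cccs1)[O:4]2`, the list of bonds that change, and the method that was going to be applied. It saw no energy, no distance and no bond order. To fix the names, partner A is `Cl[c:2]1[cH:7][cH:1][cH:8]o1`, which bears C1, C2, C7 and C8, and partner B is `[O:4]=[CH:5]c1cccs1`, which bears O4 and C5.

The drawn structures already tell a good deal. C8-C5 forms and C2-O4 forms, and these two new bonds tie the aldehyde group across the five-membered ring of partner A. C2 carries the chlorine, C8 carries a hydrogen, and C5 carries the thienyl group. In the product the ring oxygen of partner A has become a bridge, and C1-C7 rises to a double bond, while C2-C7, C1-C8 and O4-C5 drop to single bonds. The reacting atoms make up a ring of six at the transition state, and the arrangement is endo.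

Now the reasoning from these structures. The forecaster reasoned that both molecules would be reluctant. It thought that partner A should give up a good part of its ring stabilisation when it reacts. It thought that a plain aldehyde would be a sluggish two-atom component, and that the thienyl group should soften the electrophilic character of C5 further. The forecaster expected an added penalty for uniting two molecules, and it therefore expected a demanding climb. On the lengths, the forecaster argued that C5 should be the electrophilic site and C8 the nucleophilic carbon of the ring, so that C8-C5 would be the tighter contact. It reasoned that the chlorine could steady positive character at C2 and, mistakenly, that oxygen should bind at a greater distance anyway (a carbon-oxygen single bond is in fact shorter than a carbon-carbon one), so that C2-O4 would stay more stretched. On the look of the saddle point, the forecaster judged that heavy reorganisation of the ring and still incomplete bonding should together place it in the middle of the path.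

Then the calculation, starting with geometry. The optimised saddle point has a single imaginary frequency of 532i cm-1, and the path has a single stage. Between the ring carbon and the aldehyde carbon it shows a C8-C5 distance of 1.88 Å at the transition state. For this contact, the forecast of 2.05 Å for C8-C5 is 0.17 Å longer than the calculated value. The carbon-oxygen contact comes out with a C2-O4 distance of 1.96 Å. The forecast of 2.35 Å for C2-O4 is 0.39 Å longer than the calculated value.

How far have the two bonds come? A word on the measure is needed: the bond orders are of Wiberg's kind, in the IAO basis and the charges are IAO charges, at B3LYP-D3(BJ)/def2-SVP. By that measure C8-C5 stands at 63% of its change in bond order at the transition state, and C2-O4 stands at 42% of its change in bond order. Across the pair, on average the two forming bonds stand at 52% of their change in bond order. As to where the saddle point lies on the path, the blind forecast that the transition state would be central holds: this is a central transition state.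

Charge has moved between the molecules as well: partner A has given up 0.30 e of charge at the transition state.

The energies remain, and they need a convention: the level is ωB97M-V/def2-TZVP//B3LYP-D3(BJ)/def2-SVP in the gas phase and the energies are given in free energy (harmonic, 1 M), unless something else is named; a barrier is counted from the separated molecules. The product side is reached with a 17.5 kcal/mol reaction energy in free energy (harmonic, 1 M) between the separate, relaxed molecules of the two sides at ωB97M-V/def2-TZVP//B3LYP-D3(BJ)/def2-SVP in the gas phase. The climb itself is a barrier of 38.1 kcal/mol in free energy (harmonic, 1 M) above the separated molecules at ωB97M-V/def2-TZVP//B3LYP-D3(BJ)/def2-SVP in the gas phase. On the height of that climb, the blind forecast of 33.0 kcal/mol for the barrier in free energy (harmonic, 1 M) above the separated molecules at ωB97M-V/def2-TZVP//B3LYP-D3(BJ)/def2-SVP in the gas phase lies 5.1 kcal/mol under the calculated value.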